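The ethyl member: `C[Si](C)(C)[N:8]=[N+:1]=[N-:6].CC[C:5]#[CH:4]>>CC[c:5]1[n:8]([Si](C)(C)C)[n:1][n:6][cH:4]1`. The methylthio member: `C[Si](C)(C)[N:8]=[N+:1]=[N-:6].CS[C:5]#[CH:4]>>CS[c:5]1[n:8]([Si](C)(C)C)[n:1][n:6][cH:4]1`. The two reactions shown share their class: either one, taken from left to right as drawn, is a 1,3-dipolar cycloaddition of an azide to an alkyne.

The single change between the two: C5 carries an ethyl group in the ethyl member and a methylthio group in the methylthio member. Left-hand side, for both members: two separate molecules. One is trimethylsilyl azide, a chain of N8, N1 and N6 with the silicon on N8, a plus charge on N1 and a minus charge on N6. The other is a terminal alkyne, C5 triple-bonded to C4, with the hydrogen on C4. Right-hand side: one molecule, a five-membered ring running C5, N8, N1, N6, C4 and back to C5, with no formal charges. Two new bonds close that ring: N8-C5 forms and N6-C4 forms. The triple bond between C5 and C4 is gone, and C5-C4 is a ring bond on the right. N8-N1 and N1-N6, both double on the left, are ring bonds on the right. The varied group sits directly on C5, an atom whose bonds change, on both sides: through the methylene carbon in the ethyl member, through sulfur in the methylthio member. On the right, its ring neighbour N8 bears the silicon.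

Either member's reaction energy is a difference between the separate, relaxed molecules of the two sides: right-hand side less left-hand side; a difference of 1.0 kcal/mol or less is too close to call; above that, the lower reaction energy is the more negative or less positive one; only the medium changes; the reaction energies stay electronic and at B3LYP-D3(BJ)/def2-SVP; the four numbers rest on the structures optimised in the gas phase. In the gas phase the reaction energy of the ethyl member is -66.0 kcal/mol and that of the methylthio member -67.5 kcal/mol; the two differ by 1.5 kcal/mol, with the methylthio member the lower. For the reaction energy in a conductor-like polarizable continuum model of acetonitrile the calculation returns -68.1 kcal/mol for the ethyl member and -68.8 kcal/mol for the methylthio member; the two differ by 0.7 kcal/mol: too close to call. On paper, the methylthio member's reaction forwards and the ethyl member's backwards add up to an exchange, whose energy is the methylthio member's reaction energy less the ethyl member's. Putting the conductor-like model of acetonitrile in place of the gas phase shifts the ethyl member's reaction energy by -2.1 kcal/mol and the methylthio member's by -1.3 kcal/mol; with its sign, the difference is -1.5 kcal/mol before and -0.7 kcal/mol after the change, 0.8 kcal/mol apart. For this class the count runs over 420 pairs, which draw on 327 reactions: by size, reaction energies shift by 1.2 kcal/mol in the median and differences change by 0.4 kcal/mol; eight in ten differences change by no more than 1.0 kcal/mol; a lower member can be named in the gas phase in 264 pairs: in the conductor-like model of acetonitrile the same member is lower in 215, the other in 1, and the call is too close in 48; this pair was itself counted. For one more pair from the class, estimate the difference in the conductor-like model of acetonitrile by the one in the gas phase; eight times out of ten the two lie within 1.0 kcal/mol; the ranking is kept in 215 of 264 ranked pairs; for a single reaction energy the median shift is 1.2 kcal/mol, two times the difference's 0.4 kcal/mol or more; agreement between the two settings is counted; the accuracy of the continuum model is a separate matter. This pair: a change of 0.8 kcal/mol in the difference, within the 1.0 kcal/mol that covers eight pairs in ten; in the gas phase the lower reaction energy belongs to the methylthio member; in the conductor-like model of acetonitrile the call is too close.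

How often such an estimate holds was counted on some computed cases of the class; for further cases it may hold less often.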